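How high is the barrier when an amide turns about its carbon-nitrogen bond and the nitrogen carries an aromatic ring? The drawings set the scene. Molecule A, `C(c1ccccc1)Oc1c(Cn2nc(C(=O)O)c[c:4]2[NH:2][C:3]([CH3:6])=[O:1])cc(Br)cc1`, is a pyrazole with a carboxylic acid on the ring and a benzyl group on the ring nitrogen beside C4; that benzyl ring bears bromine and a benzyloxy group. C4 holds N2, and N2 also holds the acetyl carbon C3 and the hydrogen H2. Molecule B, `COc1cc[c:11](c2sc(NC(c3ccc(cc3)F)=O)nc12)[N:8]([CH:10](F)F)[C:7](=[O:9])C`, is a benzothiazole with a methoxy group on its benzene ring and a fluorobenzoyl amino group on its thiazole ring. The benzene ring carbon C11 holds N8, and N8 also holds the acetyl carbon C7 and the difluoromethyl carbon C10. In each the step is a turn around the bond from carbon to nitrogen of an N-aryl amide. Alike at the moving part are the acetyl group and the aromatic carbon on nitrogen. Different are the third group on nitrogen, a hydrogen in one amide and a difluoromethyl group in the other, and the ring that carries the nitrogen. Both geometries and energies were computed with a neural network potential, OrbMol v2. The reading begins at the carbonyl oxygen O1, with the axis C3-N2 in view. In the starting form C4 of molecule A stands on the side of O1, and in the final form H2 does. The torsion angle O1-C3-N2-C4 of molecule A goes from about 5° in the starting form to -61° at the top of the barrier and to about 165° in the final form. The torsion O1-C3-N2-H2 of molecule A is about 180° in the starting form, 64° at the top of the barrier and about 5° in the final form. Counting starts at the first minimum, with gas-phase electronic energy. On this scale the turn meets a barrier of 16.6 kcal/mol for molecule A. One starting conformer of each molecule was followed. The bonds around the axis trace the path. C3-N2 of molecule A reads 1.46 Å at the top of the barrier, against 1.38 Å in the starting form and 1.38 Å in the final form. At the top of the barrier the angle sum at N2 of molecule A comes to about 335°; it is 360° in the starting form and 357° in the final form. C3-C6 of molecule A moves from 1.51 Å through 1.49 Å at the top of the barrier to 1.51 Å. C3-O1 of molecule A reads 1.20 Å at the top of the barrier, against 1.21 Å in the starting form and 1.21 Å in the final form. At the top of the barrier C4 and H2 of molecule A straddle the carbonyl plane and lean toward O1. A turn about N2-C4 of molecule A comes with the motion. The end of molecule A lies 3.2 kcal/mol above the start, which leaves a return barrier of molecule A of 13.4 kcal/mol. The potential was built to copy ωB97M-V/def2-TZVPD. The same reading applies to the tertiary amide, where the carbonyl oxygen is O9. C11 and C10 of molecule B trade places: C11 is on the side of O9 in the starting form, C10 in the final form. This turn meets a barrier of 11.1 kcal/mol for molecule B. C7-N8 of molecule B moves from 1.40 Å through 1.47 Å at the top of the barrier to 1.40 Å. Each molecule has one computed transition state here, and others may exist. N8-C10 of molecule B turns as well on the way. End minus start of molecule B comes to 0.8 kcal/mol, and the two count as level. From molecule B to molecule A the barrier goes up by 5.5 kcal/mol. The pyrazole and the benzothiazole also carry unlike groups away from the axis, from the carboxylic acid and the benzyl group to the methoxy and the fluorobenzoyl amino group. These are different molecules, so a gap in barrier need not come from the axis alone.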